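How high is the barrier of the step `C[CH:7]=[N+:4]=[N-:6].C[C:9](C1CCCC1)=[CH2:3]>>C[C@@H:7]1[N:4]=[N:6][CH2:3][C@:9]1(C)C1CCCC1`, and what does its transition state look like?

The forecaster reasoned at first sight that the bond from C7 to C9 would have to form between two substituted carbons and would stay long at the transition state. As drawn, from left to right, this step is a 1,3-dipolar cycloaddition of a diazo compound to an alkene. Partner A is `C[CH:7]=[N+:4]=[N-:6]`, which bears N4, N6 and C7, and partner B is `[CH2:3]=[C:9](C)C1CCCC1`, which bears C3 and C9.

The structures show what has to happen. C7 carries a methyl group, C9 carries a methyl group and a cyclopentyl ring, and C3 is a plain methylene end. Two bonds form, C7-C9 and N6-C3, and a ring of five atoms closes. C7-N4 and C9-C3 each drop to a single bond.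

The forecaster expected N6-C3 to form at the open methylene carbon, and it reasoned that this bond would be the shorter of the two at the transition state. The forecaster judged neither partner to be electronically activated. It reasoned that the frontier orbital gap would be relatively large, and it expected a barrier raised by that gap. The forecaster reasoned that the step would be strongly exothermic, with two sigma bonds formed at the expense of two pi bonds. It expected an early transition state with both forming bonds still long.

The answer now passes to the calculation, and the geometry of the saddle point comes first. How long is the bond between the two substituted carbons? The optimised structure has C7-C9 at 2.28 Å at the transition state. The forecast of 2.45 Å for C7-C9 is 0.17 Å longer than the calculated value. For the bond at the methylene end, the same structure has N6-C3 at 2.25 Å. The forecast of 2.15 Å for N6-C3 is 0.10 Å shorter than the calculated value and counts as a hit. The finished ring has C7-C9 at 1.56 Å at the product end of the path and N6-C3 at 1.48 Å.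

How far have the bonds come at the saddle point? To answer this, the measures need defining: charges are IAO charges and bond orders are Wiberg bond orders in the IAO basis, at B3LYP-D3(BJ)/def2-SVP. The bond order of C7-C9 at the transition state, 0.34, and that of N6-C3, 0.32, are about the same. The other bonds of the ring carry a bond order of 1.26 for C7-N4 at the transition state, a bond order of 1.55 for C9-C3 and a bond order of 2.26 for N4-N6. In terms of progress, C7-C9 has made 35% of its change in bond order, and N6-C3 has made 32% of its change in bond order. On average the two forming bonds stand at 34% of their change in bond order. At the transition state, C7-C9 and N6-C3 are about equally far along, and the structure has a synchronicity of 0.96 at the transition state. The blind forecast that the transition state would be early holds: the saddle point is early.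

Does anything stand between the two ends of the step? The path runs in one stage.

What happens to the charge on the way to the saddle point? Partner A has given up 0.06 e of charge at the transition state, and partner B has taken up 0.06 e of charge at the transition state.

Which frontier orbitals face each other across the smaller distance in energy? Partner A has the HOMO of partner A at -5.7 eV at B3LYP-D3(BJ)/def2-SVP and the LUMO of partner A at -1.2 eV at B3LYP-D3(BJ)/def2-SVP. Partner B has the HOMO of partner B at -6.6 eV at B3LYP-D3(BJ)/def2-SVP and the LUMO of partner B at 0.5 eV at B3LYP-D3(BJ)/def2-SVP. On the pairing of these levels, the gap from the HOMO of partner A to the LUMO of partner B at B3LYP-D3(BJ)/def2-SVP, 6.2 eV, is larger than the gap from the HOMO of partner B to the LUMO of partner A at B3LYP-D3(BJ)/def2-SVP, 5.4 eV.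

That leaves the energies. What follows is free energy (harmonic, 1 M) at ωB97M-V/def2-TZVP on geometries from B3LYP-D3(BJ)/def2-SVP in the gas phase, with each barrier counted from the complex of the two partners, wherever nothing else is named. Across the whole step the calculation arrives at a reaction energy of -25.9 kcal/mol between the minima at the two ends of the path, in free energy (harmonic, 1 M) at ωB97M-V/def2-TZVP//B3LYP-D3(BJ)/def2-SVP in the gas phase. How high is the pass that separates those two minima? With the saddle point and the minima on both sides kept as optimised at B3LYP-D3(BJ)/def2-SVP, the barrier in free energy (harmonic, 1 M) above the complex of the two partners in the gas phase comes to 23.3 kcal/mol at B3LYP-D3(BJ)/def2-SVP, 25.6 kcal/mol at B3LYP/6-31G(d), 21.7 kcal/mol at B3LYP-D3(BJ)/6-31G(d), 25.8 kcal/mol at ωB97X-D/6-311+G(d,p) and 25.7 kcal/mol at ωB97M-V/def2-TZVP. The blind forecast of 22.0 kcal/mol for the barrier in free energy (harmonic, 1 M) above the complex of the two partners at ωB97M-V/def2-TZVP//B3LYP-D3(BJ)/def2-SVP in the gas phase lies 3.7 kcal/mol under the calculated value.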